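`COc1ccc([C@:6]2(C)[CH:3]=[CH:8][CH2:7][S:1]2(=O)=O)cc1>>COc1ccc(/[C:6](C)=[CH:3]/[CH:8]=[CH2:7])cc1.O=[S:1]=O`

`CC(C)(C)[C@@:6]1(C)[CH:3]=[CH:8][CH2:7][S:1]1(=O)=O>>CC(C)(C)/[C:6](C)=[CH:3]/[CH:8]=[CH2:7].O=[S:1]=O`

Taken from left to right as drawn, the one reaction is a cheletropic loss of sulfur dioxide from a 3-sulfolene to a diene and so is the other.

Both reactions start from the same kind of ring and change the same bonds. On the left-hand side of each stands a five-membered ring of S1, C6, C3, C8 and C7, with two oxygens on S1 and a double bond between C3 and C8. C6 carries a methyl group and one further group, and that further group is what separates the two members. On the right-hand side of each stand two molecules: sulfur dioxide, made up of S1 and its two oxygens, and an open-chain diene whose backbone runs C6, C3, C8, C7. The bonds C6-S1 and C7-S1 break. C6-C3 rises to a double bond and C8-C7 rises to a double bond, while C3-C8 drops to a single bond.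

The changed group sits directly on C6, an atom whose bonds change. In the 4-methoxyphenyl member, C6 bears a benzene ring with a methoxy group at the para position. In the tert-butyl member, C6 bears the central carbon of a tert-butyl group. On the left-hand side, the group stands on the ring carbon bonded to S1. On the right-hand side, it stands on the same carbon, now at the end of the diene opposite C7.

Both reaction energies are defined alike: the difference between the separate, relaxed molecules of the two sides, with the left-hand side subtracted; the four reaction energies are electronic energies, computed for the gas phase; the four numbers rest on the structures optimised at B3LYP-D3(BJ)/def2-SVP; a difference of 1.0 kcal/mol or less is too close to call; above that, the lower reaction energy is the more negative or less positive one.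

Taken at B3LYP-D3(BJ)/def2-SVP, the reaction energy is 6.6 kcal/mol in the 4-methoxyphenyl member's case and 9.7 kcal/mol in the tert-butyl member's; the two differ by 3.1 kcal/mol, with the 4-methoxyphenyl member the lower.

The reaction energies at B3LYP-D3(BJ)/def2-TZVP are 8.5 kcal/mol (the 4-methoxyphenyl member) and 10.1 kcal/mol (the tert-butyl member); the difference comes to 1.6 kcal/mol, and the lower value belongs to the 4-methoxyphenyl member.

The difference, the tert-butyl member's reaction energy less the 4-methoxyphenyl member's, is what a formal exchange would cost or give: the tert-butyl member's reaction forwards together with the 4-methoxyphenyl member's backwards.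

The 4-methoxyphenyl member's reaction energy shifts by +1.9 kcal/mol between B3LYP-D3(BJ)/def2-SVP and B3LYP-D3(BJ)/def2-TZVP; the tert-butyl member's shifts by +0.4 kcal/mol; the difference was +3.1 kcal/mol and becomes +1.6 kcal/mol: a change of 1.5 kcal/mol.

The count for this class covers 397 pairs built from 293 reactions: this change of level shifts a reaction energy by 4.3 kcal/mol and the difference within a pair by 0.5 kcal/mol, median sizes; in eight pairs out of ten the difference changes by at most 1.1 kcal/mol; for the 300 pairs that can be ranked at B3LYP-D3(BJ)/def2-SVP, the ranking at B3LYP-D3(BJ)/def2-TZVP is the same in 274, reversed in none and too close to call in 26; this pair was itself counted.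

Given a further pair from this class, take the difference at B3LYP-D3(BJ)/def2-TZVP to be its value at B3LYP-D3(BJ)/def2-SVP: within 1.1 kcal/mol of that value eight times out of ten; in 274 of the 300 ranked pairs the lower member stays the same; for a single reaction energy the median shift is 4.3 kcal/mol, two times the difference's 0.5 kcal/mol or more; agreement between the two settings is counted; the accuracy of either level is a separate matter.

This pair's own difference changes by 1.5 kcal/mol between the two settings, outside the rule's 1.1 kcal/mol; the ranking is the same both times: the 4-methoxyphenyl member lies lower at B3LYP-D3(BJ)/def2-SVP and at B3LYP-D3(BJ)/def2-TZVP.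

How often such an estimate holds was counted on some computed cases of the class; for further cases it may hold less often.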